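In `CC(=O)[C:9]#[N+:3][O-:1].CO[C@@H](C)[CH:2]=[O:6]>>CO[C@@H](C)[C@H:2]1[O:1][N:3]=[C:9](C(C)=O)[O:6]1` the bonds to be made are C9-O6 and O1-C2.

As drawn, from left to right, this step is a 1,3-dipolar cycloaddition of a nitrile oxide to a carbonyl group.

What does each partner bring? The nitrile oxide `CC(=O)[C:9]#[N+:3][O-:1]` offers a chain of three atoms: C9, N3 and O1. C9 is triple-bonded to N3, N3 is singly bonded to O1, and the drawing puts a positive formal charge on N3 and a negative one on O1. An acetyl group stands on C9, and its carbonyl group is drawn alike on both sides of the reaction.

The aldehyde `CO[C@@H](C)[CH:2]=[O:6]` brings its carbonyl group, with C2 double-bonded to O6. C2 bears one hydrogen and a carbon that carries a methoxy group, a methyl group and a hydrogen. That neighbouring carbon is a stereocentre, drawn with the same arrangement on both sides.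

Which atom meets which? O1, the oxygen end of the nitrile oxide, joins C2, the carbon of the aldehyde. C9, the carbon end, joins O6, the aldehyde's oxygen.

What becomes of the bonds already there? C9-N3 drops to a double bond, and O6-C2 drops to a single bond. None of the drawn bonds breaks. The formal charges on N3 and O1 are gone from the product.

What is new in the product, `CO[C@@H](C)[C@H:2]1[O:1][N:3]=[C:9](C(C)=O)[O:6]1`? A five-membered ring runs through C2, O1, N3, C9 and O6. C2 now bears both ring oxygens, its hydrogen and the side chain, and it is drawn as a new stereocentre. C9 bears O6, the acetyl group and a double bond to N3.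

Barriers from the separated molecules, in electronic energy, in the gas phase, on geometries optimised at B3LYP-D3(BJ)/def2-SVP.

The barrier of this step: 13.7 kcal/mol at M06-2X/def2-TZVP; 10.4 kcal/mol at ωB97M-V/def2-TZVP; the move, -3.3 kcal/mol.

In its class, 42 steps computed alike, the same change comes to -3.3 kcal/mol in the median and to between -3.6 kcal/mol and -2.8 kcal/mol in eight of ten: this step lies inside that span.

A next step of this class computed alike: its barrier at M06-2X/def2-TZVP plus the class's median, give or take 0.5 kcal/mol, is what to expect at ωB97M-V/def2-TZVP: it held in eight of ten or more of these steps.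

For this step too the sum came within the allowance: 10.4 kcal/mol, 0.0 kcal/mol from its barrier at ωB97M-V/def2-TZVP; taken as it is, the barrier at M06-2X/def2-TZVP misses that at ωB97M-V/def2-TZVP by 3.3 kcal/mol; this step is one of the 42 steps counted.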